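Which bonds change in the step `C=CC[N+:4](=[CH2:1])[O-:7].CS[C:5]#[CH:2]>>C=CC[N:4]1[CH2:1][CH:2]=[C:5](SC)[O:7]1`, and how high is its barrier?

The ring of atoms in which the bonds change has five members at the saddle point: C1, N4, O7, C5 and C2, in that order around the ring. Three of these atoms belong to `C=CC[N+:4](=[CH2:1])[O-:7]`. There N4 bears the allyl group and a formal positive charge, O7 is singly bonded to N4 and bears a formal negative charge, and C1 is a methylene end, doubly bonded to N4. The other two belong to `[CH:2]#[C:5]SC`, whose triple bond joins C2, which carries the hydrogen, to C5, which carries the methylthio group. C1 and O7 are the two ends of a three-atom chain through N4, and C2 and C5 are the two ends of the triple bond, so a ring closes when each end of the chain bonds to one alkyne carbon. Two bonds form in this step: C1-C2 joins the methylene carbon to the carbon bearing hydrogen, and O7-C5 joins the oxygen to the carbon bearing sulfur. C1-N4 drops to a single bond, and C2-C5 drops from a triple to a double bond. N4-O7 is drawn as a single bond on both sides. Every pair of atoms bonded in the reactants stays bonded in the product, and no hydrogen moves. The product, `C=CC[N:4]1[CH2:1][CH:2]=[C:5](SC)[O:7]1`, holds a ring through N4, C1, C2, C5 and O7, with the methylthio group on C5, next to O7, and the allyl group on N4. Its drawing bears no formal charges. The allyl double bond is drawn unchanged on both sides.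

Each number in a solvent rests on single points at the gas-phase geometries, in electronic energy at B3LYP-D3(BJ)/def2-SVP, and is set against the gas phase; the barrier is counted from the complex of the two partners; up to 0.5 kcal/mol counts as about the same. The calculation gives this step a barrier of 13.4 kcal/mol in the gas phase. For acetonitrile, the conductor-like model raises the barrier by 1.7 kcal/mol; SMD raises it by 1.0 kcal/mol. For toluene, the conductor-like model raises the barrier by 1.0 kcal/mol; SMD raises it by 0.2 kcal/mol: the second counts as about the same as in the gas phase. Acetonitrile leaves the barrier 0.7 kcal/mol above where toluene leaves it, both in the conductor-like model. By charge is meant the IAO charge. The labelled atoms are the methylene carbon C1, the two alkyne carbons C2 and C5, the nitrogen N4 and the oxygen O7, and at them C1-C2 and O7-C5 form, C1-N4 drops to a single bond and C2-C5 drops from a triple to a double bond. The labelled atoms bear 0.19 e less charge, whatever its sign, at the transition state than at the reactant end of the path. Of every 100 steps computed alike whose labelled atoms bear over 0.10 e less charge, signs aside, at the transition state, acetonitrile in the conductor-like model lowers the barrier in 31, leaves it about the same in 36 and raises it in 33: this step is one of the 33 with the higher barrier; in SMD acetonitrile raises this step's barrier.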